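Exam question: for the step `C[C@@H:1]1[C:9](=O)[CH:8]=[C:5]1c1ccoc1>>C/[CH:1]=[C:5](/c1ccoc1)[CH:8]=[C:9]=O`, how far does the barrier differ from level to level when the structures stay the same?

The reactant is a four-membered ring. In that ring C1 carries the methyl group and one hydrogen, C9 carries the carbonyl oxygen, C8 carries one hydrogen, and C5 carries the furan ring. Around the ring, C1 is bonded to C9 and to C5, and C8 is bonded to C9 and to C5. Reading across the arrow, C9-C1 breaks. C8-C5 drops to a single bond. C5-C1 rises to a double bond, and C9-C8 rises to a double bond as well, which leaves C9 with double bonds to C8 and to its oxygen. The methyl group and the furan ring stay on their carbons in the open chain.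

The step drawn here, read from left to right, is an electrocyclic ring opening of a cyclobutenone to a vinylketene.

The saddle point of this step and the minima on both sides were optimised at B3LYP-D3(BJ)/def2-SVP in the gas phase. Every other level is a single point on those same structures. Three questions are open. What does each other level do to the barrier? What barrier stands at each level? What reaction energy stands at each? What follows is electronic energy at B3LYP-D3(BJ)/def2-SVP in the gas phase wherever nothing else is named, with each barrier counted from the reactant at its lowest located minimum.

Two levels keep the functional of the geometry and use another basis set. For this saddle point at the first of them, with B3LYP-D3(BJ)/def2-SVP as the reference, B3LYP-D3(BJ)/6-31G(d)//B3LYP-D3(BJ)/def2-SVP moves the barrier, counted from the reactant at its lowest located minimum, by no more than 0.1 kcal/mol, which counts as about the same, in electronic energy in the gas phase. For the second, with B3LYP-D3(BJ)/def2-SVP as the reference, B3LYP-D3(BJ)/def2-TZVP//B3LYP-D3(BJ)/def2-SVP gives a barrier, counted from the reactant at its lowest located minimum, that is 1.1 kcal/mol lower, in electronic energy in the gas phase. Three levels then bring other functionals. For the first of the three, with B3LYP-D3(BJ)/def2-SVP as the reference, M06-2X/6-31G(d)//B3LYP-D3(BJ)/def2-SVP gives a barrier, counted from the reactant at its lowest located minimum, that is 3.3 kcal/mol higher, in electronic energy in the gas phase. For the second, with B3LYP-D3(BJ)/def2-SVP as the reference, PBE0-D3(BJ)/def2-TZVP//B3LYP-D3(BJ)/def2-SVP gives a barrier, counted from the reactant at its lowest located minimum, that is 1.7 kcal/mol higher, in electronic energy in the gas phase. For the third, with B3LYP-D3(BJ)/def2-SVP as the reference, ωB97X-D/def2-TZVP//B3LYP-D3(BJ)/def2-SVP gives a barrier, counted from the reactant at its lowest located minimum, that is 3.9 kcal/mol higher, in electronic energy in the gas phase.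

Now the barriers themselves, in the same order. For the passage from `C[C@@H]1C(=O)C=C1c1ccoc1` to `C/C=C(\C=C=O)c1ccoc1`, level after level on the same structures (the saddle point and the minima on both sides, from B3LYP-D3(BJ)/def2-SVP), the barrier in electronic energy above the reactant at its lowest located minimum in the gas phase reads 29.3 kcal/mol at B3LYP-D3(BJ)/def2-SVP, 29.4 kcal/mol at B3LYP-D3(BJ)/6-31G(d), 28.2 kcal/mol at B3LYP-D3(BJ)/def2-TZVP, 32.6 kcal/mol at M06-2X/6-31G(d), 31.0 kcal/mol at PBE0-D3(BJ)/def2-TZVP and 33.2 kcal/mol at ωB97X-D/def2-TZVP.

The last question concerns the two minima alone, the closed ring and the open chain. The calculation assigns the step a reaction energy in electronic energy between the reactant and the product, each at its lowest located minimum at B3LYP-D3(BJ)/def2-SVP in the gas phase that comes to 0.8 kcal/mol. The two other basis sets give a reaction energy in electronic energy between the reactant and the product, each at its lowest located minimum at B3LYP-D3(BJ)/6-31G(d)//B3LYP-D3(BJ)/def2-SVP in the gas phase that comes to 2.2 kcal/mol and a reaction energy in electronic energy between the reactant and the product, each at its lowest located minimum at B3LYP-D3(BJ)/def2-TZVP//B3LYP-D3(BJ)/def2-SVP in the gas phase that comes to -1.0 kcal/mol. With the first of the other functionals the step carries a reaction energy in electronic energy between the reactant and the product, each at its lowest located minimum at M06-2X/6-31G(d)//B3LYP-D3(BJ)/def2-SVP in the gas phase that comes to 2.9 kcal/mol. The remaining two single points give a reaction energy in electronic energy between the reactant and the product, each at its lowest located minimum at PBE0-D3(BJ)/def2-TZVP//B3LYP-D3(BJ)/def2-SVP in the gas phase that comes to 3.8 kcal/mol and a reaction energy in electronic energy between the reactant and the product, each at its lowest located minimum at ωB97X-D/def2-TZVP//B3LYP-D3(BJ)/def2-SVP in the gas phase that comes to 3.4 kcal/mol.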